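What happens at the atoms of this step, and what margin do I keep for a further step of its class?

Let us begin with the groups at the reacting atoms, as drawn. In `C[CH:9]=[N+:1]=[N-:8]`, C9 carries one methyl group and one hydrogen and is doubly bonded to N1, the central nitrogen with the formal positive charge; N8 is the terminal nitrogen with the formal negative charge. In the other reactant, `CC(=O)O[CH:5]=[C:7](C)C`, C5 carries one hydrogen and the oxygen of an acetoxy group, while C7, at the far end of the carbon-carbon double bond, carries two methyl groups and no hydrogen. The product side is one molecule, `CC(=O)O[C@H:5]1[C@@H:9](C)[N:1]=[N:8][C:7]1(C)C`. The step drawn here, read from left to right, is a 1,3-dipolar cycloaddition of a diazo compound to an alkene.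

The new bonds are C9-C5 and N8-C7. C9-N1 drops to a single bond, C5-C7 drops to a single bond, and no bond breaks outright. The product is a five-membered ring, running C5, C9, N1, N8, C7 and back to C5, with a double bond between the two nitrogens and no formal charges. The carbon bearing the acetoxy group is now bonded to the carbon bearing the single methyl group, and the product is drawn with a defined configuration at both. The carbon with two methyl groups is now bonded directly to nitrogen.

Both levels are run on one set of geometries, from B3LYP-D3(BJ)/def2-SVP; reaction energies are differences between the separate, relaxed molecules of the two sides; all energies are electronic energies in the gas phase. For this step the calculation gives a reaction energy of -35.4 kcal/mol at B3LYP-D3(BJ)/def2-SVP and of -43.0 kcal/mol at ωB97M-V/def2-TZVP, a shift of -7.6 kcal/mol. Within the class, over 719 counted steps, the shift has its median at -5.9 kcal/mol; -7.4 kcal/mol to -4.4 kcal/mol holds eight of ten; among those counted, this step lies under that span. For a further step in this class, its reaction energy at B3LYP-D3(BJ)/def2-SVP less 5.9 kcal/mol stands for the one at ωB97M-V/def2-TZVP; the margin is 1.5 kcal/mol, that span's farthest reach from its median; that margin is on the change of level alone. For this step the rule yields -35.4 kcal/mol less 5.9 kcal/mol, that is -41.3 kcal/mol; the value computed at ωB97M-V/def2-TZVP is -43.0 kcal/mol, a gap of 1.7 kcal/mol, outside the margin.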